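The bonds to be made and broken are read from the labelled reaction `CO[C:3]1=[N:7][C@H:9](OC(C)(C)C)[CH2:6]1>>CO[C:3](/[N:7]=[CH:9]/OC(C)(C)C)=[CH2:6]`. C6-C9 breaks. C6-C3 rises to a double bond, N7-C9 rises to a double bond, and C3-N7 drops to a single bond. No new connection forms: every pair of atoms joined in the product is already joined in the reactant. The reactant holds a four-membered ring of three carbons and one nitrogen. C3 carries the methoxy group and is double-bonded to N7. N7 is joined by a single bond to C9, which carries a hydrogen and the tert-butoxy group. C6 is a methylene carbon that links C3 to C9. Cutting C6-C9 opens this ring into a chain of four atoms, running C6, C3, N7, C9. In the drawn product C6 is a terminal methylene carbon, double-bonded to C3. C3 keeps the methoxy group and is single-bonded to N7, and N7 is double-bonded to C9, which keeps its hydrogen and the tert-butoxy group. The two double bonds of the chain are separated by the single bond C3-N7. No hydrogen changes its place: C6 bears two in both structures and C9 bears one. Both oxygen substituents stay on the carbons that carry them in the reactant. C9 is a stereocentre in the reactant, with N7, C6, an oxygen and a hydrogen as its four neighbours. In the product C9 has three neighbours, and the stereocentre is gone. How high does the saddle point lie on the way from the reactant to the open chain?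

Energies are electronic, at B3LYP-D3(BJ)/def2-SVP; the barrier is counted from the minimum at the reactant end of the path; each number in a solvent rests on single points at the gas-phase geometries and is set against the gas phase; 0.5 kcal/mol or less counts as about the same. The calculation finds for this step a barrier of 20.2 kcal/mol in the gas phase. In the conductor-like model acetonitrile raises the barrier by 1.0 kcal/mol and toluene raises it by 0.5 kcal/mol: the second counts as about the same as in the gas phase. In SMD acetonitrile raises the barrier by 1.5 kcal/mol and toluene raises it by 1.0 kcal/mol. The conductor-like model and SMD lie within 0.5 kcal/mol of each other in the barrier, for each solvent. Charges are IAO charges. The labelled atoms are C3, N7, C9 and C6, the four ring atoms of the drawn reactant: C6-C9 breaks, C6-C3 and N7-C9 rise to double bonds, and C3-N7 drops to a single bond. Signs aside, the labelled atoms bear 0.15 e more charge at the transition state than at the reactant end of the path. Of every 100 steps computed alike whose labelled atoms bear over 0.10 e more charge, signs aside, at the transition state, acetonitrile in the conductor-like model lowers the barrier in 64, leaves it about the same in 21 and raises it in 15: this step is one of the 15 with the higher barrier; in SMD acetonitrile raises this step's barrier.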